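`N(S(c1c(F)ccc(c1)F)(=O)=O)c1[c:3]([c:1](-[c:7]2[n:4]c(CCCN)s[c:5]2-[c:2]2nc(N)ncc2)[cH:8]cc1)[F:6]`, compound P, is built on a thiazole ring whose C7 is bonded to C1 of a benzene ring and whose C5 is bonded to C2 of an aminopyrimidine ring. The benzene ring also carries a sulfonamide nitrogen on the carbon next to C3, and that nitrogen leads through sulfur to a difluorophenyl ring. `C1C[CH:11]([c:17]2[n:10](-[c:16]3[c:15](c(cc[cH:14]3)Cl)F)[c:12](-c3ccc(c(c3)Cl)F)c(-c3oc(N)nn3)n2)CCC1`, compound Q, is built on an imidazole ring whose N10 is bonded to C16 of a benzene ring, which carries its chlorine on the carbon next to C15. Each shows the passage of two linked aromatic rings through one plane. Both axes join a benzene ring to an azole ring, and they differ at the azole end, which is carbon C7 in compound P and nitrogen N10 in compound Q. OrbMol v2 (a neural network potential) yielded the energies and structures. This answer takes each molecule in turn, reading the atoms beside the axis, then the atoms that pass each other, then the energies.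

Around C1-C7 of compound P, C8 bears a hydrogen, C3 bears a fluorine, N4 is bare and C5 bears an aryl ring. Going through the plane brings C3 of compound P past N4 and C8 past C5. At the start the twist about C1-C7 of compound P is about 70°, at the transition state 1°, at the end about 45°. The torsion angle C3-C1-C7-C5 of compound P is -178° at the transition state. Where C3 of compound P passes N4, F6···N4 closes to 2.61 Å in the transition structure. Where C8 of compound P passes C5, H8···C2 closes to 2.34 Å in the transition structure. C1-C7 of compound P stays at 1.48 Å throughout. The angle C8-C1-C7 of compound P is 123° at the start, 122° at the saddle point and 122° at the end. A turn about C5-C2 of compound P comes with the motion. The scale is gas-phase electronic energy, from the first minimum. The path over the saddle point gives an 8.2 kcal/mol barrier for compound P. One starting conformer of each molecule was followed. The end minus the start of compound P is 0.8 kcal/mol, too little to call one the lower. The potential stands in for ωB97M-V/def2-TZVPD.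

Compound Q follows in the same order, with a cyclohexyl ring on C17 and a chlorofluorophenyl ring on C12. Next to the axis of compound Q, C15 bears a fluorine, C14 bears a hydrogen, C17 bears a branched alkyl carbon and C12 bears an aryl ring. In the flat form of compound Q C17 lines up with C14, and C12 with C15. The twist about N10-C16 of compound Q goes from about 85° at the start to 12° at the transition state and to about 75° at the end. Where C17 of compound Q passes C14, the nearest approach is H11···H14 at 1.72 Å. The calculation then gives a climb of 24.0 kcal/mol to the saddle point for compound Q. Each molecule has a single computed transition state here, and more may exist. End minus start of compound Q comes to 0.3 kcal/mol, and the two count as level.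

How do the barriers compare? The barrier of compound Q is 15.8 kcal/mol higher than that of compound P. Away from the axis, compound P carries an aminopropyl chain and the sulfonamide arm, while compound Q carries an aminooxadiazole ring on the imidazole carbon next to C12. These molecules differ in more than the groups next to the axis.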